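Notes to self: the bonds to make and break, by atom label, come straight off the drawing: `C[O:6][CH:9]1C[O:7][CH2:4]1>>C[O:6][CH2:4][C@H:9]1C[O:7]1`. In this step, as in every member of its class, two carbon-oxygen bonds form and two carbon-oxygen bonds break; the members are steps that start from one molecule, all from two public data sets and recomputed here. For the class it counts which bonds change and which of them share an atom, nothing else in the molecule; no member has more than 9 non-hydrogen atoms.

O6-C4 and C9-O7 form; O7-C4 and O6-C9 break. The reactant is an oxetane, a saturated ring of four atoms: C9, an unlabelled methylene carbon, O7 and C4. O7 is the ring oxygen, with C4 and the unlabelled methylene carbon as its two neighbours. C9 is the ring carbon not bonded to O7, and it bears one hydrogen and a methoxy group through O6. C4 is a ring methylene carbon, bonded to O7 and C9. O6 sits between C9 and the methyl carbon. The reactant has no double bond and no formal charge.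

Two exchanges to keep straight: the methoxy oxygen O6 swaps C9 for C4, and the ring oxygen O7 swaps C4 for C9. At the saddle point O6, C4, O7 and C9, the reacting atoms, form a ring of four atoms.

New in the product is an epoxide, a ring of three atoms closed by C9-O7. C9 now bears O7, one hydrogen and C4, and it has a specified configuration as drawn. C4 now stands outside the ring as a methylene carbon bearing the methoxy group through O6.

The two barriers told here count from the minimum at the reactant end of the path; in this class one molecule passes through the saddle point; all at B3LYP-D3(BJ)/def2-SVP, geometries and harmonic frequencies too, as an ideal gas at 298.15 K and 1 atm. The Gibbs free energy of activation is the electronic barrier plus the changes in zero-point energy and thermal enthalpy, plus the entropy term, which is minus the temperature times the change in entropy. A correction of -1.9 kcal/mol leads from this step's barrier of 78.2 kcal/mol in electronic energy to 76.3 kcal/mol in free energy. 127 of this class's steps give a median correction of -3.5 kcal/mol; their middle four fifths span -4.9 kcal/mol to -2.6 kcal/mol; the step told here lies over that range. With 3.5 kcal/mol taken off, the electronic barrier met the barrier in free energy within 1.4 kcal/mol in at least four of five counted steps; the same serves for a further step of the class. What the median correction gives here, 74.7 kcal/mol, misses the computed 76.3 kcal/mol by 1.6 kcal/mol: outside the margin.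

How often such an estimate holds was counted on some computed cases of the class; for further cases it may hold less often.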